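The bonds to be broken in `C[Si](C)(C)[C:4]1=[CH:2][CH2:5][S:9](=O)(=O)[C@H:3]1C>>C[Si](C)(C)/[C:4](=[CH:3]\C)[CH:2]=[CH2:5].O=[S:9]=O` are C3-S9 and C5-S9; no pair of atoms that was unbonded becomes bonded, and the remaining changes are changes of bond order along the carbon chain.

The reactant is a cyclic sulfone with five ring atoms, four of them carbon and one sulfur. S9 carries two oxygen atoms and is joined to C3 and to C5. C3 is a stereogenic carbon bearing a methyl group and a hydrogen. C4, its neighbour, bears a trimethylsilyl group and is doubly bonded to C2, which bears one hydrogen. C5 is a methylene carbon that links C2 to the sulfur.

In the reaction as drawn, C3-S9 and C5-S9 both break, the ring opens, and S9 departs with its two oxygen atoms as sulfur dioxide. C3-C4 rises to a double bond, C2-C5 rises to a double bond, and C4-C2 drops to a single bond. The open-chain diene that results has C5 as a terminal methylene carbon.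

A card (a summary in numbers, counted over reactions of one class) of this reaction's class rests on 34 reactions that we have computed ourselves; each is, as drawn, a cheletropic loss of sulfur dioxide from a 3-sulfolene to a diene; all of them start from a 2-methyl-3-sulfolene with a group at position 3, or a 2-phenyl-3-sulfolene with a group at position 3 or 4; where a reaction has more than one path, the card counts the one that forms the new stereogenic double bond in the (Z) form. Energies are electronic energies at ωB97M-V/def2-TZVP//B3LYP-D3(BJ)/def2-SVP in the gas phase; a barrier counts from the minimum at the reactant end of the path. Half of the card's barriers lie under 33.0 kcal/mol, half over it; the middle eight tenths reach from 31.9 kcal/mol to 37.2 kcal/mol. As an estimate for a member left out, the median of the others has a mean absolute error of 1.5 kcal/mol; for 74% of the members it lies within two kcal/mol. For this reaction the estimate, the median of the other members, is 32.9 kcal/mol. For this reaction the calculation gives a barrier of 34.4 kcal/mol. The range of eight in ten of the card's barriers has this one inside it. At 1.5 kcal/mol too low, the estimate's miss is about as large as the card's mean error of 1.5 kcal/mol. For the two breaking bonds the card keeps two counts: one of the shorter and one of the longer in each reaction; at the saddle point, the shorter breaking bond (C3-S9 here): between 2.17 Å and 2.29 Å in eight of ten of the card's reactions, 2.21 Å by the card's estimate, 2.23 Å in the calculation; the longer breaking bond (C5-S9 here): between 2.36 Å and 2.52 Å in eight of ten of the card's reactions, 2.41 Å by the card's estimate, 2.41 Å in the calculation.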